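`CC(=O)[C:8](=[O:5])[C@@H:1](C)[Si:2](C)(C)C`

A trimethylsilyl group and a methyl group sit on C1, and right next door C8 carries the ketone oxygen O5 and an acetyl group: `CC(=O)[C:8](=[O:5])[C@@H:1](C)[Si:2](C)(C)C>>CC(=O)/[C:8]([O:5][Si:2](C)(C)C)=[CH:1]/C`. As drawn, from left to right, this step is a 1,3-shift of a silyl group from carbon to oxygen. The molecule on the left is a diketone with its two carbonyl groups side by side, and C1, the carbon that holds silicon, also bears one hydrogen and is a stereocentre as drawn. Si2 carries three methyl groups of its own. The molecule on the right is a silyl enol ether. On the product side there is one new bond, Si2-O5, and Si2-C1 is gone: the silicon passes from C1 to O5 with its three methyl groups. C8-O5 drops to a single bond, and O5 now links C8 to silicon. C1-C8 rises to a double bond. C1 is now an alkene carbon with a hydrogen and a methyl group, and the stereocentre is gone. C8 is the other alkene carbon and carries O5 and the acetyl group. As drawn, the methyl group on C1 and O5 stand on the same side of the new double bond. A reaction energy is the difference between the reactant and the product, each at its lowest located minimum; electronic energies in the gas phase are used throughout; both levels are run on one set of geometries, from B3LYP-D3(BJ)/def2-SVP. The reaction energy of this step is -15.9 kcal/mol at B3LYP-D3(BJ)/def2-SVP, -16.4 kcal/mol at ωB97M-V/def2-TZVP: a shift of -0.5 kcal/mol. Among the 203 steps counted for this class, the median shift is -1.8 kcal/mol and eight of ten fall between -2.6 kcal/mol and -0.4 kcal/mol; among those counted, this step lies inside that span. With a further step of this class in hand, the estimate of the reaction energy at ωB97M-V/def2-TZVP is the value at B3LYP-D3(BJ)/def2-SVP less 1.8 kcal/mol, give or take 1.4 kcal/mol, as far as that span reaches from the median; that margin is on the change of level alone. This step by the rule: -15.9 kcal/mol less 1.8 kcal/mol comes to -17.7 kcal/mol, against -16.4 kcal/mol at ωB97M-V/def2-TZVP; 1.3 kcal/mol apart, inside the margin.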